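The question: which bonds change in the step `O=[c:3]1[o:7][n:8][c:9](-[c:2]2ccc(Cl)s2)[o:6]1>>O=[C:3]=[O:7].Clc1cc[c:2]([N:8]=[C:9]=[O:6])s1`, and what does its barrier come to? In `O=[c:3]1[o:7][n:8][c:9](-[c:2]2ccc(Cl)s2)[o:6]1`, C9 of the five-membered heterocycle carries a thiophene ring through C2, and it is also bonded to N8 and to the ring oxygen O6. C3, the other carbon of that heterocycle, carries an exocyclic carbonyl oxygen and stands between the ring oxygens O6 and O7. O7 is bonded to N8, so the ring runs C3, O7, N8, C9, O6. N8 bears no group of its own: its neighbours are O7 and C9. C2 is a thiophene carbon next to the sulfur; the other carbon next to that sulfur carries the chlorine, and two carbons bearing hydrogen stand between them.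

As drawn, from left to right, this step is a loss of carbon dioxide from a dioxazolone to an isocyanate (the Lossen type).

Three bonds break and one forms. N8-O7 breaks and C3-O6 breaks, which opens the heterocycle at two places and leaves C3 with O7 and its carbonyl oxygen as one unit. O7-C3 rises to a double bond, and that unit is `O=C=O`. In the same step C2-C9 breaks and C2-N8 forms, so the thiophene carbon C2 exchanges its carbon neighbour for a nitrogen. C9-O6 rises to a double bond. The new molecule `[O:6]=[C:9]=[N:8][c:2]1ccc(Cl)s1` has a nitrogen on the thiophene ring: N8 now bears C2 and C9, C9 bears N8 and O6, and O6 is a terminal oxygen. Outside C2, no bond of the thiophene ring changes.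

B3LYP-D3(BJ)/def2-SVP for energies, geometries and harmonic frequencies alike, an ideal gas at 298.15 K and 1 atm; in this class one molecule passes through the saddle point, and barriers count from the reactant at its lowest located minimum. The Gibbs free energy of activation is the electronic barrier plus the changes in zero-point energy and thermal enthalpy, plus the entropy term, which is minus the temperature times the change in entropy. The barrier goes from 40.6 kcal/mol in electronic energy to 36.6 kcal/mol in free energy: by -4.0 kcal/mol. The entropy term alone comes to -1.7 kcal/mol: a single molecule keeps its translation and nearly all its rotation on the way to the saddle point. Four in five of 233 counted reactions of the class show a correction from -4.8 kcal/mol to -3.7 kcal/mol, median -4.2 kcal/mol; here it lies inside that range. A margin of 0.6 kcal/mol around the electronic barrier less 4.2 kcal/mol took in at least four in five of these reactions: keep it for a further reaction. Here: 36.4 kcal/mol with the median correction, 36.6 kcal/mol by the calculation: 0.2 kcal/mol apart, inside the margin.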